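`O=c1o[cH:1][cH:7][cH:6][c:3]1C(F)(F)F.c1coc([C:5]#[CH:2])c1>>O=C1O[C@H:1]2[CH:7]=[CH:6][C@:3]1(C(F)(F)F)[C:5](c1ccco1)=[CH:2]2`

`O=c1o[cH:1][cH:7][cH:6][c:3]1C(F)(F)F.[CH:5]#[CH:2]>>O=C1O[C@H:1]2[CH:7]=[CH:6][C@:3]1(C(F)(F)F)[CH:5]=[CH:2]2`

As drawn, from left to right, either reaction is a Diels-Alder reaction of a 2-pyrone with an alkyne.

One thing differs between the two drawings: C5 of the alkyne bears a 2-furyl group in the 2-furyl member and a hydrogen atom in the hydrogen member. C5 is one of the two alkyne carbons and gains a new bond, so the changed group sits directly on a reacting atom. The other alkyne carbon, C2, bears a hydrogen atom in both members. The hydrogen member's alkyne is therefore acetylene, and the 2-furyl member's is a terminal alkyne joined to its furan ring through the ring carbon next to the furan oxygen.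

The pyrone is the same in both members: a six-membered ring with one ring oxygen, a carbonyl carbon beside that oxygen, and a trifluoromethyl group on C3, the next ring carbon along. C1, on the far side of the ring oxygen, is the other reacting ring atom, and C6 and C7 link it to C3.

Two bonds form, C3-C5 and C1-C2, and no bond breaks. C5-C2 goes from a triple to a double bond. C3-C6 drops to a single bond, C7-C1 drops to a single bond, and C6-C7 rises to a double bond.

Each product is a bicyclic lactone with C1 and C3 as bridgeheads. Three two-atom bridges link them: the ring oxygen with the carbonyl carbon, C7 with C6, and C2 with C5.

The geometries come from B3LYP-D3(BJ)/def2-SVP for both kinds of energy, the harmonic frequencies from the same level; the level B3LYP-D3(BJ)/def2-SVP and the gas phase apply to every barrier here; two barriers that lie 1.0 kcal/mol or less apart count as too close to call; for either member a barrier is the height above the separated molecules; a zero-point-corrected energy holds the electronic energy and the zero-point energy of the harmonic vibrations.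

For the 2-furyl member the barrier in electronic energy is 12.9 kcal/mol, for the hydrogen member it is 17.9 kcal/mol; the 2-furyl member's is the lower by 5.0 kcal/mol.

In the zero-point-corrected energy the calculation gives 13.4 kcal/mol for the 2-furyl member and 18.9 kcal/mol for the hydrogen member; the 2-furyl member's is the lower by 5.5 kcal/mol.

From electronic energy to the zero-point-corrected energy the 2-furyl member's barrier moves by +0.5 kcal/mol and the hydrogen member's by +1.0 kcal/mol; the gap between the two, counted as the hydrogen member's barrier less the 2-furyl member's, changes from +5.0 kcal/mol to +5.5 kcal/mol, by 0.5 kcal/mol.

For the 533 pairs counted in this class, which 315 reactions make up, barriers move by 0.7 kcal/mol in the median, gaps by 0.2 kcal/mol, each taken without its sign; in eight of ten pairs the gap moves by 0.3 kcal/mol at most; among the 344 pairs with a called gap in electronic energy the order is the same in the zero-point-corrected energy for 336, the other way round for none and too close to call for 8; this pair is among those counted.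

With a further pair of the class in view, the gap in electronic energy carries over to the zero-point-corrected energy as it is, within 0.3 kcal/mol in eight cases of ten; against a gap's 0.2 kcal/mol, a barrier's own median move is 0.7 kcal/mol: twice as much or more; how true the harmonic treatment is lies outside these numbers.

This pair's gap moves by 0.5 kcal/mol, beyond the allowance of 0.3 kcal/mol; the pair's order holds: the 2-furyl member has the lower barrier in electronic energy and in the zero-point-corrected energy.

How often such an estimate holds was counted on some computed cases of the class; for further cases it may hold less often.

B3LYP-D3(BJ)/def2-SVP puts the electronic barriers too low: on the same geometries ωB97M-V/def2-TZVP gives 22.8 kcal/mol for the 2-furyl member and 22.2 kcal/mol for the hydrogen member. By those values the two barriers are too close to rank. With zero-point energy, by the same corrections as above, they become 23.3 kcal/mol for the 2-furyl member and 23.2 kcal/mol for the hydrogen member, so there the two barriers are too close to rank.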